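How do I read this step from its structures, atom by atom?

Look at the groups around the reacting atoms in `CCC[C@H:6]([CH3:5])[S@:3](C)=[O:4]>>CCC[CH:6]=[CH2:5].C[S:3][OH:4]`. The step drawn here, read from left to right, is a sulfoxide syn elimination. In the reactant, S3 carries a methyl group and O4, and it is bonded to C6. C6 carries one hydrogen, a propyl chain and C5, a methyl carbon whose three hydrogens include H5. C6 and S3 are both drawn as stereocentres. The right side shows two molecules: pentene, with the propyl chain on C6, and methanesulfenic acid, in which S3 carries a methyl group and O4 carries the former H5. Two bonds break, C6-S3 and C5-H5, and one forms, H5-O4, as H5 passes from C5 to O4. C5-C6 rises to a double bond, and S3-O4 drops to a single bond.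

The geometries are those optimised in the gas phase, and a solvent model enters by single-point energies on them; the barriers told here are electronic energies, all at B3LYP-D3(BJ)/def2-SVP; barriers are heights above the reactant at its lowest located minimum. For this step the calculation gives a barrier of 25.9 kcal/mol in a conductor-like polarizable continuum model of acetonitrile and of 24.9 kcal/mol in the SMD (solvation model based on density) continuum model of acetonitrile, a shift of -1.0 kcal/mol with the change of model. Looking at all 96 counted steps of this class, eight of ten shifts lie from -1.0 kcal/mol to -0.4 kcal/mol, around a median of -0.8 kcal/mol; this step is one of the counted; it lies at the lower edge of that span. Should a further step of the class come up, take 0.8 kcal/mol off the value in the conductor-like model of acetonitrile, and the result estimates that step's barrier in the SMD model of acetonitrile, the margin being 0.4 kcal/mol, the farthest that the span runs from its median; the margin takes up the spread of the shift: how near a continuum model comes to a real solvent is another matter. Carried out on this step, the rule gives 25.9 kcal/mol less 0.8 kcal/mol, that is 25.1 kcal/mol; computed in the SMD model of acetonitrile, the barrier is 24.9 kcal/mol, and that leaves 0.2 kcal/mol, inside the margin; with nothing taken off the gap would be 1.0 kcal/mol. On the same geometries the more reliable ωB97M-V/def2-TZVP puts this step's gas-phase barrier 12.1 kcal/mol higher than B3LYP-D3(BJ)/def2-SVP does.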